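In the six-membered ring of `CC(C)C[c:5]1[n:2][n:1][cH:6][n:3][n:9]1`, C5 carries an isobutyl group and C6 a hydrogen, with N2 and N1 on one side between them and N9 and N3 on the other. In `[CH:11]#[C:4]C`, C4 carries a methyl group and C11 a hydrogen. The step as drawn is `CC(C)C[c:5]1[n:2][n:1][cH:6][n:3][n:9]1.C[C:4]#[CH:11]>>CC(C)C[C@@:5]12[N:2]=[N:1][C@@H:6]([N:3]=[N:9]1)[CH:11]=[C:4]2C`. As drawn, from left to right, this step is a Diels-Alder reaction of an azine with an alkyne. Two bonds form, C5-C4 and C6-C11, and the first of these joins the two substituted carbons. The drawn product has N2-N1 and N9-N3 as double bonds, and C4-C11 is a double bond there too.

The forecaster reasoned that the isobutyl group on C5 would make the ring a little less eager to react. The methyl group on C4 was thought to make the alkyne a slightly better electron donor, but the forecaster judged that the meeting of methyl and isobutyl would take back part of that gain. The forecaster assumed that alkynes would react less readily with this ring than alkenes. One would expect these effects to set the height of the barrier. For the overall energy, the forecaster reasoned that two new sigma bonds would be paid for with the ring's special electronic stabilisation and one alkyne pi bond. The forecaster concluded that the reaction should be downhill but not dramatically so.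

One saddle point can be quoted with several numbers, and a convention comes first: the level is ωB97M-V/def2-TZVP//B3LYP-D3(BJ)/def2-SVP in the gas phase, the energies are given in electronic energy and a barrier is counted from the separated molecules, unless something else is named. The calculation places the saddle point of this step at a barrier of 19.7 kcal/mol at ωB97M-V/def2-TZVP//B3LYP-D3(BJ)/def2-SVP in the gas phase, in electronic energy, above the separated molecules. The blind forecast of 24.0 kcal/mol for the barrier in electronic energy above the separated molecules at ωB97M-V/def2-TZVP//B3LYP-D3(BJ)/def2-SVP in the gas phase proved 4.3 kcal/mol too high.

The zero of that count is one choice among two. The partners also form a complex at the reactant end of the path, and this minimum is a starting point of its own. The same saddle point then stands at a barrier of 24.6 kcal/mol at ωB97M-V/def2-TZVP//B3LYP-D3(BJ)/def2-SVP in the gas phase, in electronic energy, above the complex of the two partners. Counted from the complex of the two partners the barrier in electronic energy at B3LYP-D3(BJ)/def2-SVP in the gas phase is 6.6 kcal/mol higher than counted from the separated molecules. The depth of the complex is no sharp number here: in a double-zeta basis close partners borrow each other's basis functions, and that lowers both the complex and the transition state by a few kcal/mol against the separated molecules.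

The next thing to vary is the level of theory, with the geometries kept fixed. The barrier in electronic energy above the separated molecules in the gas phase, always with the saddle point and the minima on both sides as optimised at B3LYP-D3(BJ)/def2-SVP, comes to 15.0 kcal/mol at B3LYP-D3(BJ)/def2-SVP, 16.1 kcal/mol at M06-2X/6-31G(d), 19.9 kcal/mol at ωB97X-D/6-311+G(d,p) and 19.7 kcal/mol at ωB97M-V/def2-TZVP. Each of two of these levels can also be read against the level of the geometries. With B3LYP-D3(BJ)/def2-SVP as the reference, M06-2X/6-31G(d)//B3LYP-D3(BJ)/def2-SVP gives a barrier, counted from the separated molecules, that is 1.1 kcal/mol higher, in electronic energy in the gas phase, and with B3LYP-D3(BJ)/def2-SVP as the reference, ωB97X-D/6-311+G(d,p)//B3LYP-D3(BJ)/def2-SVP gives a barrier, counted from the separated molecules, that is 4.9 kcal/mol higher, in electronic energy in the gas phase.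

What remains is where the step leads. The calculation closes the path on a -32.0 kcal/mol reaction energy at ωB97M-V/def2-TZVP//B3LYP-D3(BJ)/def2-SVP in the gas phase, in electronic energy, between the minima at the two ends of the path. The same two minima also carry a -31.3 kcal/mol reaction energy at B3LYP-D3(BJ)/def2-SVP in the gas phase, in electronic energy, between the minima at the two ends of the path. The two sides taken apart show a -36.9 kcal/mol reaction energy at ωB97M-V/def2-TZVP//B3LYP-D3(BJ)/def2-SVP in the gas phase, in electronic energy, between the separate, relaxed molecules of the two sides. The blind forecast of -16.0 kcal/mol for the reaction energy in electronic energy between the separate, relaxed molecules of the two sides at ωB97M-V/def2-TZVP//B3LYP-D3(BJ)/def2-SVP in the gas phase proved 20.9 kcal/mol too high.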